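A: The bonds to make and break sit in this step: `C[S@:4]([CH2:9][C:7](Cl)=[CH2:6])=[N:3]C(=O)C1CCC1>>C[S:4][N:3](C(=O)C1CCC1)[CH2:6][C:7](Cl)=[CH2:9]`. C6-N3 has to form and C9-S4 has to break. As drawn, from left to right, this step is a [2,3] rearrangement of an allyl sulfilimine to an N-allyl sulfenamide.

B: What else changes in the drawing?

A: C7-C9 rises to a double bond and C6-C7 drops to a single bond. The chlorine stays on C7, the methyl group on S4 and the cyclobutane carbonyl group on N3.

B: So the three-carbon chain hangs from S4 through C9 on the left and from N3 through C6 on the right?

A: Yes. Sulfur and nitrogen stay joined, with a double bond drawn on the left and a single bond on the right.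

B: Then the open questions. How high is the saddle point between those two structures? One saddle point can carry several numbers called the barrier, so which one do we start from? And how far apart do the numbers lie when only the level changes?

A: We start here: unless something else is named, barriers are counted from the reactant at its lowest located minimum and given in electronic energy, in the gas phase, at ωB97M-V/def2-TZVP//B3LYP-D3(BJ)/def2-SVP. On that footing, the calculation finds a 25.0 kcal/mol barrier above the reactant at its lowest located minimum, in electronic energy at ωB97M-V/def2-TZVP//B3LYP-D3(BJ)/def2-SVP in the gas phase.

B: Keep the geometries and change only the level. What comes out?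

A: Keeping the structures of the saddle point and of the minima on both sides as B3LYP-D3(BJ)/def2-SVP gave them, the barrier in electronic energy above the reactant at its lowest located minimum in the gas phase is 15.7 kcal/mol at B3LYP-D3(BJ)/def2-SVP, 20.9 kcal/mol at M06-2X/6-31G(d), 22.0 kcal/mol at ωB97X-D/6-311+G(d,p) and 25.0 kcal/mol at ωB97M-V/def2-TZVP.

B: Now each shift against the level that supplied the geometries.

A: Set against B3LYP-D3(BJ)/def2-SVP, M06-2X/6-31G(d)//B3LYP-D3(BJ)/def2-SVP raises the barrier, counted from the reactant at its lowest located minimum, by 5.2 kcal/mol; both barriers are in electronic energy in the gas phase.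

B: And the next one?

A: Set against B3LYP-D3(BJ)/def2-SVP, ωB97X-D/6-311+G(d,p)//B3LYP-D3(BJ)/def2-SVP raises the barrier, counted from the reactant at its lowest located minimum, by 6.3 kcal/mol; both barriers are in electronic energy in the gas phase.

B: Where does the step lead?

A: The step has a reaction energy that comes to -28.9 kcal/mol between the minima at the two ends of the path, in electronic energy at B3LYP-D3(BJ)/def2-SVP in the gas phase. The same step has a reaction energy that comes to -20.1 kcal/mol between the minima at the two ends of the path, in electronic energy at ωB97M-V/def2-TZVP//B3LYP-D3(BJ)/def2-SVP in the gas phase.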